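On seeing the two structures, the forecaster thought of an ene reaction with the enol as the ene component. Let us draw it properly before we follow that thought. We have `[CH2:5]=[C:1]([OH:7])C(C)C` and `[CH2:4]=[C:8](C)C` going to `CC(C)[C:1](=[O:7])[CH2:5][C:8](C)(C)[CH3:4]`, and partner A is `[CH2:5]=[C:1]([OH:7])C(C)C`, which bears C1, H7, C5 and O7, and partner B is `[CH2:4]=[C:8](C)C`, which bears C4 and C8. Reading the drawn structures: O7-H7 breaks, C4-H7 forms, C8-C5 forms. The reacting atoms close a ring of six atoms at the transition state.

Now the reasoning from the structures alone. The forecaster reasoned that the alkene carries no accepting group, so that its orbital match with the enol should be poor and the barrier should be high. It reasoned further that C5 has to attach to the carbon that carries two methyl groups, so that the new carbon-carbon bond should still be long at the transition state. The hydrogen would go to the open terminal carbon, and the forecaster judged that motion the easier one, so that the oxygen-hydrogen bond should be stretched about midway. The forecaster thought the gain of a carbonyl group would pull the transition state toward the reactant side, while the cost at C8 should push against that. Weighing these, the forecaster concluded that the transition state would be central.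

Let us see what the optimised saddle point looks like, starting with the geometry. We take the hydrogen on its way out of the hydroxyl group. At the start we have O7-H7 measuring 0.97 Å at the reactant end of the path, and the saddle point has O7-H7 measuring 1.22 Å at the transition state. On that length, the forecast of 1.25 Å for O7-H7 came out 0.03 Å too long, which counts as a hit. The hydrogen's other contact is C4-H7 measuring 1.37 Å, on its way to C4-H7 measuring 1.10 Å at the product end of the path. Then the carbon-carbon contact: the calculation finds C8-C5 measuring 2.35 Å at the transition state. The forecast of 2.15 Å for C8-C5 came out 0.20 Å too short.

What moves at the saddle point? There is a single imaginary frequency of 1455i cm-1. In that mode, of the stretching of the three forming and breaking bonds in the imaginary mode, C4-H7 makes up 51%, and of the stretching of the three forming and breaking bonds in the imaginary mode, O7-H7 makes up 48%. For the carbon-carbon contact, of the stretching of the three forming and breaking bonds in the imaginary mode, C8-C5 makes up 1%.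

How far have the bonds come? A word on definitions: the bond orders are of Wiberg's kind, in the IAO basis and the charges are IAO charges, at B3LYP-D3(BJ)/def2-SVP. Bond by bond, O7-H7 has covered 47% of the way to its product bond order at the transition state, and C4-H7 has covered 43% of the way to its product bond order. For the carbon-carbon bond, C8-C5 has covered 32% of the way to its product bond order. Across the set, on average the three forming and breaking bonds stand at 41% of their change in bond order, and we also get a synchronicity of 0.90 at the transition state. As to where the saddle point sits along the path, the blind forecast that the transition state would be central holds: the transition state is central.

Now we need energies, and a convention for them: unless something else is named, an energy here is an electronic energy at M06-2X/def2-TZVP on geometries from B3LYP-D3(BJ)/def2-SVP in the gas phase, and a barrier is counted from the complex of the two partners. For what each molecule pays to reach its shape at the saddle point, the 37.2 kcal/mol of electronic energy to distort partner A, the 15.1 kcal/mol of electronic energy to distort partner B and the electronic interaction energy of -33.9 kcal/mol between them add up to the barrier of 18.4 kcal/mol in electronic energy above the separated molecules at B3LYP-D3(BJ)/def2-SVP in the gas phase. Between the ends of the path the computed change is a -27.1 kcal/mol reaction energy in electronic energy between the minima at the two ends of the path at M06-2X/def2-TZVP//B3LYP-D3(BJ)/def2-SVP in the gas phase. That leaves the climb itself, for which we have a barrier in electronic energy above the complex of the two partners at M06-2X/def2-TZVP//B3LYP-D3(BJ)/def2-SVP in the gas phase that comes to 32.9 kcal/mol. Against that number, the blind forecast of 37.0 kcal/mol for the barrier in electronic energy above the complex of the two partners at M06-2X/def2-TZVP//B3LYP-D3(BJ)/def2-SVP in the gas phase came out 4.1 kcal/mol too high.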